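Notes to self on `C=[C:8]1[O:9][C@@H:1]1[NH:2]O>>C=[C:8]([CH:1]=[O:9])[NH:2]O`. The forecaster thought at once of a ring-opening joined to a shift of nitrogen from one carbon to its neighbour. The forecaster reasoned that the ring bond from oxygen to the methylene-bearing carbon should be the weak link, which is probably wrong for the reactant itself, since in such a ring the other C-O bond is normally the weaker. It reasoned that the exocyclic double bond would spread the positive charge growing on that carbon (a mistake, since that carbon is vinylic and its emptying orbital lies at right angles to the π bond), while the oxygen would take up negative charge as a carbonyl oxygen in the making. The nitrogen lone pair was thought to act as the nucleophile, and the forecaster pictured nitrogen bridging both carbons at the saddle point, roughly equidistant from them. The forecaster argued that the driving force should pull the nitrogen shift toward the reactant side, but that the need to stretch the ring bond should balance this, so the guess on position was central. On the barrier, the forecaster reasoned that a neutral rearrangement with no outside acid or nucleophile would separate charge, and that the supposed delocalisation would compensate this only in part.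

Now what I can read off the drawings myself. The reactant `C=[C:8]1[O:9][C@@H:1]1[NH:2]O` has a three-membered ring of C8, O9 and C1. C8 carries the exocyclic methylene group, and C1 carries N2 of the hydroxylamino group. In the product `C=[C:8]([CH:1]=[O:9])[NH:2]O` the ring is gone. N2-C1 breaks, C8-O9 breaks, and N2-C8 forms. C1 is drawn as an aldehyde carbon in the product, so C1-O9 rises to a double bond. The four reacting atoms N2, C1, O9 and C8 make up a ring of four atoms at the transition state.

Geometry next. The calculation gives lengths of 1.54 Å for N2-C1 and 2.25 Å for C8-O9 and 2.06 Å for N2-C8 at the transition state.

A convention before reading bond orders: the charges are IAO charges and the bond orders are of Wiberg's kind, in the IAO basis, at B3LYP-D3(BJ)/def2-SVP on the data set's geometries. On the ring bond and the old bond to nitrogen, the bond order of C8-O9 at the transition state, 0.31, is smaller than that of N2-C1, 0.78. The calculation also gives N2-C8 with a bond order of 0.39 at the transition state and C1-O9 with a bond order of 1.26. On how far each bond has come: C8-O9 stands at 74% of its change in bond order, and N2-C1 stands at 23% of its change in bond order. For the new bond, N2-C8 stands at 32% of its change in bond order. As an average, the three forming and breaking bonds have made 43% of their change in bond order on average. The ring bond against each of the nitrogen bonds: at the transition state, N2-C1 is less advanced than C8-O9, and at the transition state, N2-C8 is less advanced than C8-O9.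

Charges at the same picture, to set beside the idea of charge separation. The calculation puts a charge of -0.60 e on O9 at the transition state and a charge of 0.18 e on C8. It also gives a charge of 0.24 e on C1 and a charge of -0.20 e on N2.

Now the energies, and the convention for them: unless something else is named, an energy here is an electronic energy at B3LYP-D3/TZVP in the gas phase, and a barrier is counted from the reactant as the data set optimised it on its own. The saddle point and the energies, at B3LYP-D3/TZVP, come from the RGD1 data set, which assigned the saddle point to this reaction with a trained classifier and reports no path followed from it at a DFT level; ours, on the data set's geometries, are the bond orders and charges, at B3LYP-D3(BJ)/def2-SVP. The data set lists this step in the opposite direction: the side told here as the reactant is the one that it lists as the product, and the barrier told here is counted from the data set's own energies of the saddle point and of that side.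

For the climb the calculation gives a 59.5 kcal/mol barrier in electronic energy at B3LYP-D3/TZVP in the gas phase (above the reactant as the data set optimised it on its own). Between the two sides it gives a -29.1 kcal/mol reaction energy in electronic energy at B3LYP-D3/TZVP in the gas phase (between the molecules of the two sides, each as the data set optimised it on its own). For the way back it gives an 88.7 kcal/mol reverse barrier in electronic energy at B3LYP-D3/TZVP in the gas phase (above the product as the data set optimised it on its own).

Item by item, for my own calibration. On the barrier: the blind forecast of 35.0 kcal/mol for the barrier in electronic energy at B3LYP-D3/TZVP in the gas phase (above the reactant as the data set optimised it on its own) lies 24.5 kcal/mol under the calculated value. On the position of the saddle point: the blind forecast that the transition state would be central holds: this is a central transition state. On the breaking bond to nitrogen: the blind forecast of 1.90 Å for N2-C1 at the transition state is 0.36 Å longer than the calculated value. On the forming bond to nitrogen: the forecast of 2.00 Å for N2-C8 is 0.06 Å shorter than the calculated value and counts as a hit.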